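`CO[NH2+:8]/[C:2](=C\Cl)[O-:9].[OH2:7]`

Exam question: in the step drawn below, how does N8 lose a proton and O9 gain one, where does the transition state lie, and how do the bonds change along the path?

The bonds H8-O7 and O9-H7 have to form, and the bonds H8-N8 and O7-H7 have to break. The step as drawn is `CO[NH2+:8]/[C:2](=C\Cl)[O-:9].[OH2:7]>>CO[NH:8]/[C:2](=C\Cl)[OH:9].[OH2:7]`. The step drawn here, read from left to right, is a proton transfer step of an addition of a nitrogen nucleophile to a heterocumulene (the proton moves in the zwitterion over one relay molecule).

The reactant `CO[NH2+:8]/[C:2]([O-:9])=C\Cl` carries two hydrogens and a methoxy group on N8, which bears a formal positive charge, and O9 on C2 bears a formal negative charge. C2 is also doubly bonded to the carbon that holds the chlorine. The partner `[OH2:7]` is the relay molecule, with O7 as its oxygen and H7 as one of its hydrogens. H8 has to go from N8 to O7, and H7 has to go from O7 to O9. The product `CO[NH:8]/[C:2]([OH:9])=C\Cl` then has a neutral N8 with one hydrogen and a hydroxy group at O9 on C2, and the second product `[OH2:7]` holds O7 with the former H8 in place of H7. O7 thus gains H8 and gives up H7 in the same step, so the relay molecule comes out with the formula it had.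

The setting, unless another is named: electronic energy, B3LYP-D3(BJ)/ma-def2-SVP (with p functions on hydrogen), a conductor-like polarizable continuum model of water, with a barrier measured from the complex of the two partners; the geometries were optimised in that medium too. By bond order is meant the Wiberg bond order in the IAO basis, by charge the IAO charge.

Now look at H8 with its bonds to N8 and O7, and at H7 with its bonds to O7 and O9. 5% into the stretch of the path in which the bonds change, the electronic energy at B3LYP-D3(BJ)/ma-def2-SVP (with p functions on hydrogen) in a conductor-like polarizable continuum model of water stands at 1.2 kcal/mol above the complex of the two partners; H8-O7 is 1.65 Å long (bond order 0.14), O9-H7 is 1.62 Å long (0.15), H8-N8 is 1.06 Å long (0.73), O7-H7 is 1.00 Å long (0.72).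

Where does the transition state lie? The transition state is reached at 36% of the stretch of the path in which the bonds change. How far have the four bonds come by then? The four forming and breaking bonds have made 42% of their change in bond order at the transition state, on average: by that measure (under 40% early, over 60% late) it is central; where it lies on the way, in per cent of the stretch, is another measure. How high is the barrier? The calculation finds an 8.5 kcal/mol barrier at B3LYP-D3(BJ)/ma-def2-SVP (with p functions on hydrogen) in a conductor-like polarizable continuum model of water, in electronic energy, above the complex of the two partners. Beside it stands a 9.6 kcal/mol barrier at ωB97M-V/def2-TZVP//B3LYP-D3(BJ)/ma-def2-SVP (with p functions on hydrogen) in a conductor-like polarizable continuum model of water, in electronic energy, above the complex of the two partners.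

At H8, which of the two bonds has come further at the transition state? At the transition state, H8-O7 and H8-N8 are about equally far along. And at H7, which of the two? O9-H7 and O7-H7 are about equally far along at the transition state. Do the bonds change together or one after the other? Along the path H8-O7 and O9-H7 change together, and along the path H8-N8 and O7-H7 change together. The path has a single stage.

Now return to H8 and H7 and their bonds to N8, O7 and O9. 99% into the stretch of the path in which the bonds change, the electronic energy at B3LYP-D3(BJ)/ma-def2-SVP (with p functions on hydrogen) in a conductor-like polarizable continuum model of water stands at 5.3 kcal/mol below the complex of the two partners; H8-O7 is 0.99 Å long (bond order 0.77), O9-H7 is 0.99 Å long (0.73), H8-N8 is 1.93 Å long (0.10), O7-H7 is 1.74 Å long (0.13). The path goes on beyond the point at 99% of that stretch: the energy there is still 4.3 kcal/mol above the minimum at the product end of the path. The calculation gives a reaction energy of -9.6 kcal/mol at B3LYP-D3(BJ)/ma-def2-SVP (with p functions on hydrogen) in a conductor-like polarizable continuum model of water, in electronic energy, between the minima at the two ends of the path.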